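Let us start with what is drawn. In `CO[C:6]([O:1][C@H:3](C=O)[CH:8]=[CH2:4])=[CH2:5]` the oxygen O1 links two carbons. On one side is C6, which also carries a methoxy group and a double bond to the methylene end C5. On the other side is C3, which carries an aldehyde group and the vinyl unit made of C8 and the methylene end C4. Counting along the chain we go C5, C6, O1, C3, C8, C4, so the two methylene ends are the termini of a run of six atoms.

Now the product, `CO[C:6](=[O:1])[CH2:5][CH2:4]/[CH:8]=[CH:3]/C=O`. C5-C4 forms, and O1-C3 breaks. C6-O1 rises to a double bond, which turns C6 into the carbon of a methyl ester. C3-C8 rises to a double bond, now next to the aldehyde group. C5-C6 drops to a single bond, and C8-C4 drops to a single bond. One bond forms, one breaks, four change order, all in the same step.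

At the saddle point the reacting atoms form a ring of six atoms, in the chair shape, with the aldehyde carbonyl group s-trans to the forming C3-C8 double bond. That saddle point and the minima on both sides of it are optimised at B3LYP-D3(BJ)/def2-SVP in the gas phase; every other level we put on the board is a single point on those structures.

What is open? How high is the barrier, and how far does the answer depend on the level we quote? Our convention for the board is this: unless something else is named, an energy here is an electronic energy at B3LYP-D3(BJ)/def2-SVP in the gas phase, and a barrier is counted from the reactant at its lowest located minimum.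

We take the shifts before the barriers, and we begin by keeping the name of the method and exchanging the basis set: set against B3LYP-D3(BJ)/def2-SVP, B3LYP-D3(BJ)/6-31G(d)//B3LYP-D3(BJ)/def2-SVP lowers the barrier, counted from the reactant at its lowest located minimum, by 2.1 kcal/mol, both in electronic energy in the gas phase. Next on the board, set against B3LYP-D3(BJ)/def2-SVP, M06-2X/6-311+G(d,p)//B3LYP-D3(BJ)/def2-SVP raises the barrier, counted from the reactant at its lowest located minimum, by 5.9 kcal/mol, both in electronic energy in the gas phase. With the same basis set as that one, set against B3LYP-D3(BJ)/def2-SVP, ωB97X-D/6-311+G(d,p)//B3LYP-D3(BJ)/def2-SVP raises the barrier, counted from the reactant at its lowest located minimum, by 4.3 kcal/mol, both in electronic energy in the gas phase. For the remaining level, set against B3LYP-D3(BJ)/def2-SVP, ωB97X-D/def2-SVP//B3LYP-D3(BJ)/def2-SVP raises the barrier, counted from the reactant at its lowest located minimum, by 6.4 kcal/mol, both in electronic energy in the gas phase.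

Now we write the barriers themselves underneath, in the same order of levels: with the saddle point and the minima on both sides kept as optimised at B3LYP-D3(BJ)/def2-SVP, the barrier in electronic energy above the reactant at its lowest located minimum in the gas phase comes to 18.7 kcal/mol at B3LYP-D3(BJ)/def2-SVP, 16.5 kcal/mol at B3LYP-D3(BJ)/6-31G(d), 24.6 kcal/mol at M06-2X/6-311+G(d,p), 22.9 kcal/mol at ωB97X-D/6-311+G(d,p) and 25.0 kcal/mol at ωB97X-D/def2-SVP.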